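`CC(=O)[C:7]#[N+:4][O-:5].C[C:9](C(F)(F)F)=[O:8]`

What happens to the atoms when this nitrile oxide meets this ketone, and how high is the barrier?

Start with the ring of atoms in which the bonds change: at the saddle point, C7, N4, O5, C9 and O8 make up a ring of five reacting atoms. Drawn out, the reaction is `CC(=O)[C:7]#[N+:4][O-:5].C[C:9](C(F)(F)F)=[O:8]>>CC(=O)[C:7]1=[N:4][O:5][C@@:9](C)(C(F)(F)F)[O:8]1`. As drawn, from left to right, this step is a 1,3-dipolar cycloaddition of a nitrile oxide to a carbonyl group.

Take the left-hand molecule, `CC(=O)[C:7]#[N+:4][O-:5]`. Its reacting part is a chain of three atoms, C7, N4 and O5. C7 is joined to N4 by a triple bond, N4 carries a formal positive charge, and O5, singly bonded to N4, carries a formal negative charge. C7 also bears an acetyl group, a carbonyl carbon with a methyl group on it, and that carbonyl group is the same on both sides of the arrow. The partner, `C[C:9](C(F)(F)F)=[O:8]`, is a ketone: its carbonyl carbon C9 is double-bonded to O8 and carries a methyl group and a trifluoromethyl group.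

The new bonds join the two ends of the chain to the partner's carbonyl group. C7 is linked to O8 as C7-O8 forms, and O5 is linked to C9 as O5-C9 forms. Two bonds form, then. In the same step, C7-N4 drops to a double bond, and O8-C9 drops to a single bond.

The product, `CC(=O)[C:7]1=[N:4][O:5][C@@:9](C)(C(F)(F)F)[O:8]1`, holds a new ring closed through those two bonds, and both formal charges are gone. C7 keeps the acetyl group, and C9 is now a stereocentre, drawn with one configuration, bearing O5, O8, the methyl group and the trifluoromethyl group.

B3LYP-D3(BJ)/def2-SVP, gas phase, for energies, geometries and harmonic frequencies alike; in this class two molecules meet at the saddle point, and both barriers count from the separated molecules. Zero-point energy is what a molecule's vibrations keep at absolute zero; a barrier takes in its change from starting point to saddle point. In electronic energy 6.2 kcal/mol, with zero-point energy 7.1 kcal/mol: this reaction's correction comes to +0.9 kcal/mol. 47 reactions of the class are counted: their median correction is +1.0 kcal/mol, and four of five run from +0.7 kcal/mol to +1.7 kcal/mol. Adding 1.0 kcal/mol to the electronic barrier of each of these reactions gave the one with zero-point energy to within 0.7 kcal/mol in at least four cases in five: the margin to keep. 6.2 kcal/mol plus 1.0 kcal/mol makes 7.2 kcal/mol; computed: 7.1 kcal/mol; the gap, 0.1 kcal/mol, lies inside the margin.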